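Student: Which bonds change in this step, and how far does its barrier depend on the kind of calculation behind it?

Tutor: Begin with the groups at the reacting atoms, which you can read off the step as drawn, `C/[N:3]=[C:7](\N)N[NH:9][C:6](=O)O>>C[N:3]([C:6](=O)O)[C:7]1(N)N[NH:9]1`. By its class are meant the steps of two public data sets, computed anew, that share its pattern of bonds formed, broken and changed in order between the same elements. In the reactant, N3 carries a methyl group and stands double-bonded to C7. C7 bears three nitrogens: N3, an amino group, and a third nitrogen that carries one hydrogen and links C7 to N9. This third nitrogen has no label, and its bond to N9 stands in both structures. N9 carries one hydrogen and is bonded to C6. C6 is the carbon of a carboxylic acid group, with one doubly bonded oxygen and one hydroxyl group. The chain from C7 thus runs through two adjacent nitrogens to the acid carbon, while N3 stands on C7 directly.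

Now take the changes. N9-C6 breaks, and the acid group is lost from N9. C6-N3 forms, and C7-N3 drops to a single bond, so N3 in the product bears the methyl group, C7 and the acid group. N9-C7 forms, and this new bond closes a three-membered ring of C7, N9 and the unlabelled nitrogen in the product, `C[N:3]([C:6](=O)O)[C:7]1(N)N[NH:9]1`. On that ring, C7 keeps its amino group and N9 keeps its hydrogen. The methyl group, the amino group and the acid group's own atoms stay as drawn on both sides.

At the saddle point, N9, C7, N3 and C6 form a ring of four atoms.

Electronic energies in the gas phase, barriers from the minimum at the reactant end of the path; both levels on geometries from B3LYP-D3(BJ)/def2-SVP. This step's barrier is 66.3 kcal/mol at B3LYP/def2-SVP and 65.3 kcal/mol at B3LYP-D3(BJ)/def2-SVP: it moves by -1.0 kcal/mol. Its class, 101 steps computed alike, has a median of -0.6 kcal/mol for that change, with eight of ten from -1.7 kcal/mol to +0.2 kcal/mol: this step lies inside that span. In eight of ten or more of these steps the class's median, added to the barrier at B3LYP/def2-SVP, gave the barrier at B3LYP-D3(BJ)/def2-SVP to within 1.1 kcal/mol: on a next step of the class computed alike allow for that much. On this step itself 66.3 kcal/mol with the median added gives 65.7 kcal/mol, 0.4 kcal/mol from the 65.3 kcal/mol at B3LYP-D3(BJ)/def2-SVP: within that allowance; taken as it is, the barrier at B3LYP/def2-SVP misses that at B3LYP-D3(BJ)/def2-SVP by 1.0 kcal/mol; this step is itself among the 101 steps counted.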